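`CC(N)(C[CH:6](C)O)[C:8](O)=[O:5]`

A hydroxyl group, a methyl group and H6 sit on C6, while a hydroxyl group and a double bond to O5 sit on C8, in the reaction `CC(N)(C[CH:6](C)O)[C:8](O)=[O:5]>>CC1(N)C[C:6](C)(O)[C:8]1(O)[OH:5]`. A class means here the same pattern of bonds that form, break or change their order, between the same elements; its members are steps of two public data sets, computed anew.

What is the reactant? `C[CH:6](O)CC(C)(N)[C:8](=[O:5])O` is an amino acid with a chain of five carbon atoms, and it also carries a secondary alcohol. C8 is the carbon of its carboxylic acid group. The neighbouring carbon bears an amino group and a methyl group. A methylene group links that carbon to C6, the alcohol carbon. Along the chain, two carbon atoms stand between C6 and C8.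

Which bonds change? Two bonds form and one breaks, all in the same step. C6-C8 forms, a new carbon-carbon bond between the alcohol carbon and the acid carbon. C6-H6 breaks, and O5-H6 forms, which takes the hydrogen from carbon to the oxygen of the acid group. C8-O5 drops to a single bond.

Which atoms stay out of these changes? The hydroxyl group on C6, the hydroxyl group on C8, the amino group and both methyl groups appear in none of the bonds that change.

What shape do the reacting atoms take on the way? At the saddle point, C6, H6, O5 and C8 form a ring of four atoms.

What is new in the product? `CC1(N)C[C:6](C)(O)[C:8]1(O)[OH:5]` is a cyclobutane, with a ring of four carbon atoms. C6 now bears its methyl group and its hydroxyl group, and it has lost its hydrogen. C8 now bears two hydroxyl groups, one of them made of O5 and H6.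

Barriers from the minimum at the reactant end of the path, in electronic energy, in the gas phase, on geometries optimised at B3LYP-D3(BJ)/def2-SVP. This step's barrier reads 93.8 kcal/mol at B3LYP/def2-SVP and 93.4 kcal/mol at B3LYP-D3(BJ)/def2-SVP, a move by -0.4 kcal/mol. Its class, 95 steps computed alike, has a median of -0.5 kcal/mol for that change, with eight of ten from -1.4 kcal/mol to 0.0 kcal/mol: this step lies inside that span. Between B3LYP/def2-SVP and B3LYP-D3(BJ)/def2-SVP the class's median move is small, -0.5 kcal/mol: on a next step of this class computed alike it is the allowance that counts: 0.9 kcal/mol around the barrier at B3LYP/def2-SVP with the median added, as in eight of ten or more of these steps. On this step itself 93.8 kcal/mol with the median added gives 93.3 kcal/mol, 0.1 kcal/mol from the 93.4 kcal/mol at B3LYP-D3(BJ)/def2-SVP: within that allowance; with nothing added the two barriers lie 0.4 kcal/mol apart; this step is one of the 95 steps counted.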